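`Fc1c(F)c(F)c([N:2]=[N+:5]=[N-:1])c(F)c1F.N#CC[CH:8]=[CH2:6]>>N#CC[C@H:8]1[N:1]=[N:5][N:2](c2c(F)c(F)c(F)c(F)c2F)[CH2:6]1`

`Fc1ccc([N:2]=[N+:5]=[N-:1])cc1.N#CC[CH:8]=[CH2:6]>>N#CC[C@H:8]1[N:1]=[N:5][N:2](c2ccc(F)cc2)[CH2:6]1`

Read from left to right, both reactions drawn here are of one class: each is a 1,3-dipolar cycloaddition of an azide to an alkene.

The single change between the two structures is the group on N2: the pentafluorophenyl member has a benzene ring with fluorine on all five free ring carbons, and the 4-fluorophenyl member has a benzene ring with one fluorine, opposite the carbon joined to N2. Four ring positions therefore differ, with fluorine in the pentafluorophenyl member and hydrogen in the 4-fluorophenyl member. Each azide is a chain of three nitrogens, with N2 on the ring, N5 in the centre carrying a formal plus charge, and N1 at the end carrying a formal minus charge. The partner in both members is one and the same terminal alkene. Its C6 is the methylene end, and its C8 carries a side chain of one methylene group ending in a cyano group.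

In both members, two bonds form: N2-C6 and N1-C8. N2-N5 drops to a single bond, and C6-C8 drops to a single bond. The changed group sits directly on N2, an atom that takes on a new bond. Each product is a five-membered ring of N1, N5, N2, C6 and C8, with a double bond between N1 and N5. The aryl group stays on N2, and the cyano side chain stays on C8.

The energies at both levels rest on the geometries optimised at B3LYP-D3(BJ)/def2-SVP; two barriers that lie 1.0 kcal/mol or less apart count as too close to call; all barriers here are electronic energies in the gas phase; for either member a barrier is the height above the separated molecules.

At B3LYP/def2-SVP, the pentafluorophenyl member has a barrier of 18.8 kcal/mol and the 4-fluorophenyl member one of 19.9 kcal/mol; the gap is 1.1 kcal/mol, and the lower barrier is the pentafluorophenyl member's.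

The pentafluorophenyl member's barrier stands at 9.8 kcal/mol and the 4-fluorophenyl member's at 11.7 kcal/mol at B3LYP-D3(BJ)/def2-SVP; between the two lies a gap of 1.9 kcal/mol, the pentafluorophenyl member being the lower.

Between B3LYP/def2-SVP and B3LYP-D3(BJ)/def2-SVP the two barriers move by -9.0 kcal/mol (the pentafluorophenyl member) and -8.2 kcal/mol (the 4-fluorophenyl member); with its sign, as the 4-fluorophenyl member's barrier less the pentafluorophenyl member's, the gap reads +1.1 kcal/mol and then +1.9 kcal/mol: a move of 0.8 kcal/mol.

With 648 pairs of 640 reactions of this class counted, by size, the median move is 7.5 kcal/mol for a barrier and 0.6 kcal/mol for a gap, and eight gaps of ten move by 1.2 kcal/mol or less; among the 355 pairs with a called gap at B3LYP/def2-SVP the order is the same at B3LYP-D3(BJ)/def2-SVP for 294, the other way round for 1 and too close to call for 60; the count takes in this pair too.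

Should a further pair of this class come up, the estimate of the gap at B3LYP-D3(BJ)/def2-SVP is the gap at B3LYP/def2-SVP, to within 1.2 kcal/mol in eight cases of ten; a barrier by itself moves by 7.5 kcal/mol in the median, at least twice as far as a gap (0.6 kcal/mol); what is counted is what the change of level does to a pair's gap, not the error of either level.

Worked on this pair: a move of 0.8 kcal/mol, within the allowance of 1.2 kcal/mol; the pentafluorophenyl member has the lower barrier at B3LYP/def2-SVP and at B3LYP-D3(BJ)/def2-SVP alike: the order holds.

How often such an estimate holds was counted on some computed cases of the class; for further cases it may hold less often.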